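Start with what sits where in `C/[CH:3]=[CH:4]/[CH:5]=[CH2:2].C[C:9](C=O)=[CH2:6]>>C[C@H:3]1[CH:4]=[CH:5][CH2:2][C@:9](C)(C=O)[CH2:6]1`. The diene carries a methyl group on C3, and its other end, C2, is a methylene end. The dienophile has a methylene end of its own, C6, and its other carbon, C9, bears both a methyl group and a formyl group. The new bond C2-C9 closes onto that doubly substituted carbon, and the new bond C3-C6 joins the methyl-bearing carbon to the methylene end of the dienophile. C4-C3, C2-C5 and C9-C6 each drop to a single bond, and C5-C4 rises to a double bond. The product is a six-membered ring with one remaining double bond, and the formyl group stays on C9.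

As drawn, from left to right, this step is a Diels-Alder reaction.

The saddle point of this step and the minima on both sides were optimised at B3LYP-D3(BJ)/def2-SVP in the gas phase. At that saddle point the reacting atoms form a ring of six atoms, and its shape is exo, with formyl as the reference group, and s-cis. Every other level here is a single point on those geometries. A synthetic chemist reading a paper sees one barrier at one level, so two plain questions come up. What does each other level do to the barrier of this saddle point? And what barrier does each level give?

Unless something else is named, barriers are counted from the separated molecules and given in electronic energy, in the gas phase, at B3LYP-D3(BJ)/def2-SVP.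

Take the basis set first: going from B3LYP-D3(BJ)/def2-SVP to B3LYP-D3(BJ)/def2-TZVP//B3LYP-D3(BJ)/def2-SVP, in electronic energy in the gas phase, raises the barrier, counted from the separated molecules, by 3.7 kcal/mol. Next, going from B3LYP-D3(BJ)/def2-SVP to B3LYP/6-31G(d)//B3LYP-D3(BJ)/def2-SVP, in electronic energy in the gas phase, raises the barrier, counted from the separated molecules, by 10.0 kcal/mol. With the basis set kept, going from B3LYP-D3(BJ)/def2-SVP to PBE0-D3(BJ)/def2-SVP//B3LYP-D3(BJ)/def2-SVP, in electronic energy in the gas phase, lowers the barrier, counted from the separated molecules, by 1.9 kcal/mol. On that same basis set, going from B3LYP-D3(BJ)/def2-SVP to ωB97X-D/def2-SVP//B3LYP-D3(BJ)/def2-SVP, in electronic energy in the gas phase, raises the barrier, counted from the separated molecules, by 3.8 kcal/mol. Last, with functional and basis set both changed, going from B3LYP-D3(BJ)/def2-SVP to M06-2X/6-311+G(d,p)//B3LYP-D3(BJ)/def2-SVP, in electronic energy in the gas phase, raises the barrier, counted from the separated molecules, by 3.7 kcal/mol.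

Now the barriers themselves, in the same order. The geometry's own level gives a 13.5 kcal/mol barrier above the separated molecules, in electronic energy at B3LYP-D3(BJ)/def2-SVP in the gas phase. The change of basis set brings a 17.2 kcal/mol barrier above the separated molecules, in electronic energy at B3LYP-D3(BJ)/def2-TZVP//B3LYP-D3(BJ)/def2-SVP in the gas phase. Next in line stands a 23.5 kcal/mol barrier above the separated molecules, in electronic energy at B3LYP/6-31G(d)//B3LYP-D3(BJ)/def2-SVP in the gas phase. The two levels on the original basis set show an 11.6 kcal/mol barrier above the separated molecules, in electronic energy at PBE0-D3(BJ)/def2-SVP//B3LYP-D3(BJ)/def2-SVP in the gas phase and a 17.3 kcal/mol barrier above the separated molecules, in electronic energy at ωB97X-D/def2-SVP//B3LYP-D3(BJ)/def2-SVP in the gas phase. The final level has a 17.2 kcal/mol barrier above the separated molecules, in electronic energy at M06-2X/6-311+G(d,p)//B3LYP-D3(BJ)/def2-SVP in the gas phase.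

What about the two ends of the path, the ring against the diene and the dienophile apart? The geometry's own level gives a reaction energy of -39.1 kcal/mol between the separate, relaxed molecules of the two sides, in electronic energy at B3LYP-D3(BJ)/def2-SVP in the gas phase. The change of basis set brings a reaction energy of -31.5 kcal/mol between the separate, relaxed molecules of the two sides, in electronic energy at B3LYP-D3(BJ)/def2-TZVP//B3LYP-D3(BJ)/def2-SVP in the gas phase. Next in line stands a reaction energy of -29.3 kcal/mol between the separate, relaxed molecules of the two sides, in electronic energy at B3LYP/6-31G(d)//B3LYP-D3(BJ)/def2-SVP in the gas phase. The two levels on the original basis set show a reaction energy of -49.1 kcal/mol between the separate, relaxed molecules of the two sides, in electronic energy at PBE0-D3(BJ)/def2-SVP//B3LYP-D3(BJ)/def2-SVP in the gas phase and a reaction energy of -47.3 kcal/mol between the separate, relaxed molecules of the two sides, in electronic energy at ωB97X-D/def2-SVP//B3LYP-D3(BJ)/def2-SVP in the gas phase. The final level has a reaction energy of -41.9 kcal/mol between the separate, relaxed molecules of the two sides, in electronic energy at M06-2X/6-311+G(d,p)//B3LYP-D3(BJ)/def2-SVP in the gas phase.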